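Look at the structures with me. The forecaster thought at once of a four-centre rearrangement in one concerted event. Here is the step: `C=[CH:2][CH:7](O)[CH2:9][C:6](=O)NN>>O[CH:7]=[CH2:9].C=[CH:2][C:6](=O)NN`. The reactant is `C=[CH:2][CH:7](O)[CH2:9][C:6](=O)NN`, and you can read the connectivity straight off it. C2 is the inner vinyl carbon and is bonded to C7. C7 carries the hydroxyl group and is bonded to C9, the methylene carbon. C9 is bonded to C6, the carbonyl carbon of the hydrazide. What has to happen? C6-C2 forms, C7-C2 breaks and C9-C6 breaks. C7-C9 rises to a double bond. The two fragments that leave are `[CH2:9]=[CH:7]O` and `C=[CH:2][C:6](=O)NN`. The reacting atoms C2, C7, C9 and C6 form a ring of four atoms at the transition state.

How did the forecaster reason from there? The forecaster pictured the acyl carbon sliding from C9 over to C2 within that small ring. It reasoned that no roomier cyclic arrangement and no lone-pair relay was available, so the shift should be thermally unfavourable and costly. The forecaster argued that the hydroxyl group on C7 could support positive character there as C7-C2 loosened. It thought the carbonyl group could take up electron density at C6 during the migration, and, mistakenly, that the vinyl group would spread charge on C2, although C2 is itself a vinyl carbon and charge left there by the breaking σ bond is not conjugated with the π bond. These effects were expected to take something off the cost, and that led the forecaster to its number for the barrier. The forecaster assumed that the overall energy change would be small. It inferred that all the bond changes would progress evenly in the one array. The saddle point should therefore lie centrally along the path. Both C6-C2 and C9-C6 were expected to be clearly stretched there, with C6-C2 expected to be the longer of the two.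

Now to the computed geometry. Take the new bond of the acyl carbon. The optimised saddle point has a C6-C2 distance of 1.74 Å at the transition state, and the same contact ends as a C6-C2 distance of 1.49 Å at the product end of the path. The blind forecast of 2.25 Å for C6-C2 at the transition state came out 0.51 Å too long. What about the bond that the acyl carbon gives up? It starts from a C9-C6 distance of 1.52 Å at the reactant end of the path, and at the saddle point you find a C9-C6 distance of 1.57 Å at the transition state. On this second length, the forecast of 2.10 Å for C9-C6 came out 0.53 Å too long. The third bond of the set begins with a C7-C2 distance of 1.51 Å at the reactant end of the path, and C9-C6 at the transition state, 1.57 Å, is shorter than C7-C2, 2.23 Å.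

How high is the climb? A word on conventions: energies are given in electronic energy at ωB97M-V/def2-TZVP//B3LYP-D3(BJ)/def2-SVP in the gas phase, unless something else is named, and a barrier is counted from the minimum at the reactant end of the path. The calculation arrives at a barrier in electronic energy above the minimum at the reactant end of the path at ωB97M-V/def2-TZVP//B3LYP-D3(BJ)/def2-SVP in the gas phase that comes to 90.0 kcal/mol. The blind forecast of 60.0 kcal/mol for the barrier in electronic energy above the minimum at the reactant end of the path at ωB97M-V/def2-TZVP//B3LYP-D3(BJ)/def2-SVP in the gas phase came out 30.0 kcal/mol too low. The fragmentation itself comes with a reaction energy in electronic energy between the minima at the two ends of the path at ωB97M-V/def2-TZVP//B3LYP-D3(BJ)/def2-SVP in the gas phase that comes to 19.5 kcal/mol. At this level and between these minima, the overall energy change is larger than the forecaster assumed.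

How far have the bonds come at the top? You need one more convention here: the bond orders are of Wiberg's kind, in the IAO basis and the charges are IAO charges, at B3LYP-D3(BJ)/def2-SVP. In these terms C6-C2 has covered 67% of the way to its product bond order at the transition state, and C7-C2 has covered 75% of the way to its product bond order. For the remaining bond, C9-C6 has covered 11% of the way to its product bond order. The forecast that all the bond changes would progress evenly does not hold. As for the sequence, along the path C6-C2 changes before C9-C6, and along the path C9-C6 lags behind C7-C2. The motion across the saddle point belongs to a single imaginary frequency of 705i cm-1, and the path runs in one stage. Put the three bonds on one scale: on average the three forming and breaking bonds stand at 51% of their change in bond order at the transition state. Where does that place the saddle point on the path? The blind forecast that the transition state would be central holds: the saddle point is central.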